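`[H]/N=C1\[CH:9]([NH2:8])[C:1]1(C)/[C:6](C)=[N:2]/[H]`

Two bonds have to break and one has to form. N8-H8 breaks, C1-C9 breaks, and N2-H8 forms. The reactant is `[H]/N=C1\[CH:9]([NH2:8])[C:1]1(C)/[C:6](C)=[N:2]/[H]` and the product is `[H]/N=C(\[CH:9]=[N:8]\[H])[C:1](C)=[C:6](C)[NH2:2]`.

Where do these atoms stand in the reactant? C1 and C9 are neighbours in a three-membered carbon ring whose remaining carbon carries an imine nitrogen outside the ring. C9 bears the amino group of N8, with H8 on it. C1 bears a methyl group and the carbon C6, which is doubly bonded to N2.

What does the hydrogen do? H8 leaves the amino nitrogen N8 and ends on the imine nitrogen N2, which becomes an amino nitrogen in the product.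

What happens to the bonds in between? C1-C9 breaks, and with it the small ring opens into a chain. C9-N8 rises to a double bond. C1-C6 rises to a double bond. C6-N2 drops to a single bond.

How are the reacting atoms arranged at the saddle point? N2, H8, N8, C9, C1 and C6 form a ring of six atoms there.

At which level were the structures found? The saddle point and the minima on both sides of it were optimised at B3LYP-D3(BJ)/def2-SVP in the gas phase. Every other level is a single point on those geometries. As for the convention of the energies, what follows is electronic energy at B3LYP-D3(BJ)/def2-SVP in the gas phase wherever nothing else is named, with each barrier counted from the minimum at the reactant end of the path.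

Three things are open. What does the dispersion term do to the barrier of this step? What does each of the two levels with the triple-zeta basis set do to it? And how high is the barrier at each level?

The dispersion term is taken up at the start: at B3LYP-D3(BJ)/def2-SVP, in electronic energy, the D3(BJ) dispersion term moves the barrier, counted from the minimum at the reactant end of the path, by 0.2 kcal/mol, which counts as about the same.

Next comes the change of level on the same geometries: set against B3LYP-D3(BJ)/def2-SVP, M06-2X/def2-TZVP//B3LYP-D3(BJ)/def2-SVP raises the barrier, counted from the minimum at the reactant end of the path, by 4.6 kcal/mol, both in electronic energy in the gas phase.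

For the remaining level, set against B3LYP-D3(BJ)/def2-SVP, ωB97M-V/def2-TZVP//B3LYP-D3(BJ)/def2-SVP raises the barrier, counted from the minimum at the reactant end of the path, by 4.3 kcal/mol, both in electronic energy in the gas phase.

How high, then, is the barrier itself? At the geometry's own level the calculation finds a barrier in electronic energy above the minimum at the reactant end of the path at B3LYP-D3(BJ)/def2-SVP in the gas phase that comes to 4.4 kcal/mol. With the dispersion term left out, the same structures have a barrier in electronic energy above the minimum at the reactant end of the path at B3LYP/def2-SVP//B3LYP-D3(BJ)/def2-SVP in the gas phase that comes to 4.6 kcal/mol. The single points on them yield a barrier in electronic energy above the minimum at the reactant end of the path at M06-2X/def2-TZVP//B3LYP-D3(BJ)/def2-SVP in the gas phase that comes to 9.0 kcal/mol. The other single points on these structures come out with a barrier in electronic energy above the minimum at the reactant end of the path at ωB97M-V/def2-TZVP//B3LYP-D3(BJ)/def2-SVP in the gas phase that comes to 8.7 kcal/mol.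

What lies at the product end of the path? The opening of the ring comes with a -23.8 kcal/mol reaction energy in electronic energy between the minima at the two ends of the path at B3LYP-D3(BJ)/def2-SVP in the gas phase. Taken with the dispersion term left out, it is a -23.8 kcal/mol reaction energy in electronic energy between the minima at the two ends of the path at B3LYP/def2-SVP//B3LYP-D3(BJ)/def2-SVP in the gas phase. For the two ends of the path the single points give a -18.4 kcal/mol reaction energy in electronic energy between the minima at the two ends of the path at M06-2X/def2-TZVP//B3LYP-D3(BJ)/def2-SVP in the gas phase. The account closes with a -18.6 kcal/mol reaction energy in electronic energy between the minima at the two ends of the path at ωB97M-V/def2-TZVP//B3LYP-D3(BJ)/def2-SVP in the gas phase.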